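`C[CH:2]=[N+:6]=[N-:5].C[C:4]#[C:7]C(F)(F)F>>C[C@@H:2]1[N:6]=[N:5][C:4](C)=[C:7]1C(F)(F)F`

`C[CH:2]=[N+:6]=[N-:5].C[C:4]#[C:7]CO>>C[C@@H:2]1[N:6]=[N:5][C:4](C)=[C:7]1CO`

The pair shown is made of two reactions of a single class: from left to right as drawn, a 1,3-dipolar cycloaddition of a diazo compound to an alkyne each time.

One group differs between the two: the trifluoromethyl member has a trifluoromethyl group on C7, and the hydroxymethyl member has a hydroxymethyl group there. Left-hand side of each: two separate molecules. One is the diazo compound, identical in both members, with C2 bearing a methyl group and a hydrogen, doubly bonded to N6, and N6 bonded on to N5; formal positive charge on N6, formal negative charge on N5. The other is an alkyne with C4 triply bonded to C7, a methyl group on C4 and the changed group on C7. Right-hand side of each: one molecule, with a ring of five atoms running C2, N6, N5, C4, C7. Two bonds form, the same pair in both members: C2-C7 and N5-C4. C2-N6 drops to a single bond. C7-C4 is triple on the left and double on the right. Both formal charges are gone. The changed group sits directly on C7 on both sides, so on an atom whose bonds change: at one end of the triple bond on the left, on a ring carbon on the right.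

Reaction energies are ranked with their signs, the more negative being the lower, and not ranked at 1.0 kcal/mol or less apart; both reaction energies are defined alike: the difference between the separate, relaxed molecules of the two sides, with the left-hand side subtracted; the reaction energies compared are electronic ones, for the gas phase; reactants and products keep the structures optimised at B3LYP-D3(BJ)/def2-SVP, at whichever level their energy is computed.

For the reaction energy at B3LYP-D3(BJ)/def2-SVP the calculation returns -59.6 kcal/mol for the trifluoromethyl member and -56.7 kcal/mol for the hydroxymethyl member; the trifluoromethyl member's reaction energy is the lower of the two, by 2.9 kcal/mol.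

The trifluoromethyl member has a reaction energy of -53.6 kcal/mol at B3LYP-D3(BJ)/def2-TZVP, the hydroxymethyl member one of -50.9 kcal/mol: a difference of 2.7 kcal/mol, and the trifluoromethyl member lies lower.

The hydroxymethyl member's reaction energy less the trifluoromethyl member's equals the energy of an exchange on paper, in which the hydroxymethyl member's reaction runs forwards and the trifluoromethyl member's backwards.

The step from B3LYP-D3(BJ)/def2-SVP to B3LYP-D3(BJ)/def2-TZVP changes the reaction energy of the trifluoromethyl member by +6.0 kcal/mol and that of the hydroxymethyl member by +5.8 kcal/mol; that takes the difference from +2.9 kcal/mol to +2.7 kcal/mol: a change of 0.2 kcal/mol.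

For 329 pairs from 315 reactions of the class, the median sizes are 5.2 kcal/mol for the shift of a reaction energy and 0.6 kcal/mol for the change of a difference; in eight pairs out of ten the change stays at 1.2 kcal/mol or less; ranking is possible at B3LYP-D3(BJ)/def2-SVP for 261 pairs: at B3LYP-D3(BJ)/def2-TZVP the ranking comes out the same in 228, opposite in 3, too close to call in 30; this pair is part of that count.

If the pair is a new one of this class, the difference at B3LYP-D3(BJ)/def2-SVP serves as the estimate at B3LYP-D3(BJ)/def2-TZVP, to within 1.2 kcal/mol eight times out of ten; in 228 of the 261 ranked pairs the lower member stays the same; the 0.6 kcal/mol of a difference compares with 5.2 kcal/mol for a reaction energy on its own: at least double; the accuracy of either level is not what these counts test.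

Held against that rule, this pair's difference changes by 0.2 kcal/mol, within the rule's 1.2 kcal/mol; and the trifluoromethyl member keeps the lower reaction energy from B3LYP-D3(BJ)/def2-SVP to B3LYP-D3(BJ)/def2-TZVP.

How often such an estimate holds was counted on some computed cases of the class; for further cases it may hold less often.

The reaction energies are better taken from ωB97M-V/def2-TZVP, which on the same geometries gives -62.4 kcal/mol for the trifluoromethyl member and -58.9 kcal/mol for the hydroxymethyl member.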